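The groups at the reacting atoms can be read straight off the drawing: `CC(=O)[CH:4]=[N+:1]=[N-:9].C[C:5](C1CC1)=[CH2:2]>>CC(=O)[C@H:4]1[N:1]=[N:9][CH2:2][C@@:5]1(C)C1CC1`. As drawn, from left to right, this step is a 1,3-dipolar cycloaddition of a diazo compound to an alkene.

The first molecule is a small ketone with a diazo group on the carbon next to the carbonyl. That carbon, C4, carries one hydrogen and the acetyl group, and it is doubly bonded to N1. N1 bears the formal plus charge and is joined in turn to the end nitrogen, N9, which bears the formal minus charge. The carbonyl carbon of the acetyl group is attached directly to C4, one of the reacting atoms.

The second molecule is an alkene with two quite different ends. C2 is a bare methylene end with two hydrogens. C5 has no hydrogen at all: it carries a methyl group and a cyclopropyl ring, a ring of three carbons whose own bonds stand nowhere among the changes.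

The atoms pair up as drawn, carbon end of the diazo group to the substituted alkene carbon, and end nitrogen to the methylene end. The new bond C4-C5 forms, and the new bond N9-C2 forms. C4-N1 drops to a single bond, and C5-C2 drops to a single bond.

What is new in the product is a ring of five atoms holding two neighbouring nitrogens joined by a double bond, with the formal charges gone. C5 now has four carbon neighbours, and C4 and C5 are both drawn with a defined configuration.

The geometries come from B3LYP-D3(BJ)/def2-SVP; the barriers, electronic energies in the gas phase, count from the separated molecules. This step's barrier reads 22.3 kcal/mol at M06-2X/def2-TZVP and 20.5 kcal/mol at ωB97M-V/def2-TZVP, a move by -1.8 kcal/mol. Its class, 633 steps computed alike, has a median of -1.5 kcal/mol for that change, with eight of ten from -2.0 kcal/mol to -0.9 kcal/mol: this step lies inside that span. In eight of ten or more of these steps the class's median, added to the barrier at M06-2X/def2-TZVP, gave the barrier at ωB97M-V/def2-TZVP to within 0.6 kcal/mol: on a next step of the class computed alike allow for that much. For this step too the sum came within the allowance: 20.8 kcal/mol, 0.3 kcal/mol from its barrier at ωB97M-V/def2-TZVP.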